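On seeing `N=C(N)N` and `CC(N)=O` side by side, the forecaster thought of a four-centre exchange. The forecaster pictured the whole change as forced through one cyclic arrangement of four atoms. It reasoned that the structures offered no gentler alternative. The drawn structures fix the bookkeeping. In the labelled reaction `N[C:2](N)=[NH:1].C[C:3](=O)[NH2:7]>>C[C:3](=O)[C:2](N)(N)[NH:1][NH2:7]`, C2 is the central carbon of the first reactant and N1 its doubly bonded nitrogen; C3 is the carbonyl carbon of the second reactant and N7 its amino nitrogen. Between reactants and product, C3-C2 forms, N7-N1 forms, and C3-N7 breaks, while C2-N1 drops to a single bond. The product `C[C:3](=O)[C:2](N)(N)[NH:1][NH2:7]` is one molecule, in which C2 carries two amino groups, the acetyl group and the chain of N1 and N7. The reacting atoms C2, N1, N7 and C3 make up a ring of four at the saddle point.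

The forecaster argued that an exchange of this shape should be costly, since orbital overlap in the ring was expected to be poor. It reasoned that cutting the bond between carbonyl carbon and nitrogen would sacrifice the conjugation of the amide. It thought that the nitrogen-nitrogen bond gained in return would be weak. The forecaster judged that C2 would give up its planar, conjugated surroundings on becoming tetrahedral. From both losses of delocalisation the barrier was expected to be high. The product should then lie above the reactants, in the forecaster's view. The forecaster inferred that the transition state would look like the product, so the new carbon-carbon contact should be fairly short. The breaking bond of the amide was expected to be substantially stretched there.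

The geometry of the saddle point comes next. The calculation gives C3-C2 at 1.84 Å and N7-N1 at 1.96 Å and C3-N7 at 1.56 Å at the transition state. How much bonding these distances carry is a matter of bond orders, and here the charges are IAO charges and the bond orders are of Wiberg's kind, in the IAO basis, at B3LYP-D3(BJ)/def2-SVP on the data set's geometries. At the saddle point the calculation finds a C3-C2 bond order of 0.52 at the transition state and an N7-N1 bond order of 0.50. For the bond that breaks it finds a C3-N7 bond order of 0.81, and for the former double bond a C2-N1 bond order of 1.21. On how far each has come: C3-C2 has made 59% of its change in bond order, and C3-N7 has made 33% of its change in bond order. For the nitrogen-nitrogen contact, N7-N1 has made 49% of its change in bond order. Over the ring, the three forming and breaking bonds have made 47% of their change in bond order on average. The charges on the ring atoms show C3 with a charge of 0.39 e and N7 with a charge of -0.41 e. The other two atoms appear as N1 with a charge of -0.29 e and C2 with a charge of 0.22 e.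

The question of height remains, and it needs a convention: unless something else is named, an energy here is an electronic energy at B3LYP-D3/TZVP in the gas phase, and a barrier is counted from the separate reactants, each as the data set optimised it on its own. The energies are the RGD1 data set's own, at B3LYP-D3/TZVP; the set assigned the saddle point to this reaction with a trained classifier and reports no path followed from it at a DFT level; bond orders and charges are ours, at B3LYP-D3(BJ)/def2-SVP on the data set's geometries. For the forward direction the calculation gives a barrier of 97.6 kcal/mol in electronic energy at B3LYP-D3/TZVP in the gas phase (above the separate reactants, each as the data set optimised it on its own). The balance of the two sides is given as a reaction energy of 37.7 kcal/mol in electronic energy at B3LYP-D3/TZVP in the gas phase (between the molecules of the two sides, each as the data set optimised it on its own). The way back from the product has a 59.8 kcal/mol reverse barrier in electronic energy at B3LYP-D3/TZVP in the gas phase (above the product as the data set optimised it on its own).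

The verdicts can now be set out item by item. On the height: the blind forecast of 58.0 kcal/mol for the barrier in electronic energy at B3LYP-D3/TZVP in the gas phase (above the separate reactants, each as the data set optimised it on its own) came out 39.6 kcal/mol too low. On the new carbon-carbon bond: the blind forecast of 1.95 Å for C3-C2 at the transition state came out 0.11 Å too long, which counts as a hit. On the amide bond: the forecast of 1.85 Å for C3-N7 came out 0.29 Å too long. On the position of the saddle point: the blind forecast that the transition state would be late does not hold: the transition state is central.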